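How much does the barrier of this azide and isocyanate step depend on the level of theory?

Start with the bonds that `COC(=O)C[N:8]=[N+:7]=[N-:9].CC(=O)[N:5]=[C:1]=O>>COC(=O)C[n:8]1[n:7][n:9][n:5](C(C)=O)[c:1]1=O` has to make and break. Two new bonds form: N8-C1 and N9-N5. No bond is drawn as breaking outright, yet N8-N7 drops to a single bond, and C1-N5 drops to a single bond as well. Look at where these atoms stand. In the azide, N8 carries the methylene group with the methyl ester on it, N7 is the central nitrogen with the formal plus charge, and N9 is the terminal nitrogen with the formal minus charge. In the isocyanate, N5 carries the acetyl group, and C1 is bonded to both N5 and the oxygen. The two ends of the azide, N8 and N9, join the neighbouring atoms C1 and N5, and the product holds a ring of five atoms: N8, N7, N9, N5 and C1. C1 keeps its oxygen outside that ring. The step drawn here, read from left to right, is a 1,3-dipolar cycloaddition of an organic azide to an isocyanate.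

At the saddle point the reacting atoms form a ring of five atoms. That saddle point and the minima on both sides were optimised at B3LYP-D3(BJ)/def2-SVP in the gas phase; every other level here is a single point on those structures. What does each other level do to the barrier, and how high is the barrier at each of them? And how large is the energy between the two sides at each level? For all that follows, the level is B3LYP-D3(BJ)/def2-SVP in the gas phase, the energies are given in electronic energy and a barrier is counted from the separated molecules, unless something else is named.

Take the other levels in turn. First, with the basis set kept, set against B3LYP-D3(BJ)/def2-SVP, B3LYP/def2-SVP//B3LYP-D3(BJ)/def2-SVP raises the barrier, counted from the separated molecules, by 5.4 kcal/mol; both barriers are in electronic energy in the gas phase. Next, with the basis set changed, set against B3LYP-D3(BJ)/def2-SVP, B3LYP-D3(BJ)/def2-TZVP//B3LYP-D3(BJ)/def2-SVP raises the barrier, counted from the separated molecules, by 5.7 kcal/mol; both barriers are in electronic energy in the gas phase. Then, with the basis set kept again, set against B3LYP-D3(BJ)/def2-SVP, PBE0-D3(BJ)/def2-SVP//B3LYP-D3(BJ)/def2-SVP lowers the barrier, counted from the separated molecules, by 1.4 kcal/mol; both barriers are in electronic energy in the gas phase.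

Now the heights themselves, in that same order of levels: one set of structures, the saddle point and the minima on both sides as optimised at B3LYP-D3(BJ)/def2-SVP, gives a barrier in electronic energy above the separated molecules in the gas phase of 16.4 kcal/mol at B3LYP-D3(BJ)/def2-SVP, 21.8 kcal/mol at B3LYP/def2-SVP, 22.1 kcal/mol at B3LYP-D3(BJ)/def2-TZVP and 15.0 kcal/mol at PBE0-D3(BJ)/def2-SVP.

The two sides of the step come last. Starting from the level of the optimisation, the step carries a -27.4 kcal/mol reaction energy at B3LYP-D3(BJ)/def2-SVP in the gas phase, in electronic energy, between the separate, relaxed molecules of the two sides. Beside it stands a -21.2 kcal/mol reaction energy at B3LYP/def2-SVP//B3LYP-D3(BJ)/def2-SVP in the gas phase, in electronic energy, between the separate, relaxed molecules of the two sides. Then comes a -18.8 kcal/mol reaction energy at B3LYP-D3(BJ)/def2-TZVP//B3LYP-D3(BJ)/def2-SVP in the gas phase, in electronic energy, between the separate, relaxed molecules of the two sides, and after it a -35.5 kcal/mol reaction energy at PBE0-D3(BJ)/def2-SVP//B3LYP-D3(BJ)/def2-SVP in the gas phase, in electronic energy, between the separate, relaxed molecules of the two sides.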